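In `C[C:4]#[C:9]C.COC(=O)C[S:1][OH:6]>>COC(=O)C[S@:1](/[C:9](C)=[CH:4]/C)=[O:6]`, the bonds to make are C4-H6 and C9-S1, and the bond to break is O6-H6. The step drawn here, read from left to right, is a syn addition of a sulfenic acid to an alkyne over five centres, giving the vinyl sulfoxide. Partner A is `C[C:4]#[C:9]C`, which bears C4 and C9, and partner B is `COC(=O)C[S:1][OH:6]`, which bears S1, O6 and H6.

Start with the drawing. C4 and C9 each carry a methyl group, and C4-C9 is a triple bond on the left and a double bond on the right. In the other molecule, S1 holds O6 and a methylene group that leads to the methyl ester, and H6 sits on O6. In the product, S1 is joined to C9 and doubly bonded to O6, and the former H6 sits on C4. The hydrogen has to cross from oxygen to carbon, and sulfur has to pick up the other alkyne carbon.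

That leaves a few practical questions. How stretched are these bonds at the saddle point? Does the hydrogen transfer run with the new sulfur-carbon bond or apart from it? Which partner gives up electrons, and what does it cost to bend each one into shape?

The optimised structure has C4-H6 at 1.37 Å and C9-S1 at 2.45 Å and O6-H6 at 1.22 Å at the transition state. That same structure shows a single imaginary frequency of 1148i cm-1. What moves in that mode? C4-H6 makes up 50% of the stretching of the three forming and breaking bonds in the imaginary mode, O6-H6 makes up 49% of the stretching of the three forming and breaking bonds in the imaginary mode and C9-S1 makes up 0% of the stretching of the three forming and breaking bonds in the imaginary mode.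

By bond order is meant the Wiberg bond order in the IAO basis, by charge the IAO charge, at B3LYP-D3(BJ)/def2-SVP. How far has each bond come? C4-H6 has covered 43% of the way to its product bond order at the transition state, C9-S1 has covered 39% of the way to its product bond order and O6-H6 has covered 44% of the way to its product bond order. Where does that put the saddle point between the two ends? On average the three forming and breaking bonds stand at 42% of their change in bond order, and the saddle point is central. Now the hydrogen: along the path O6-H6 and C4-H6 change together, and O6-H6 and C4-H6 are about equally far along at the transition state. On the sulfur side, at the transition state, O6-H6 and C9-S1 are about equally far along. Along the path the bonds change in one stage.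

Which way does the charge go? Partner B has given up 0.07 e of charge at the transition state, and partner A has taken up 0.07 e of charge at the transition state. The atom to watch is S1, with S1 with a charge of 0.35 e at the reactant end of the path and S1 with a charge of 0.59 e at the transition state.

Now the energies. What follows is enthalpy at ωB97M-V/def2-TZVP on geometries from B3LYP-D3(BJ)/def2-SVP in the gas phase, with each barrier counted from the complex of the two partners, wherever nothing else is named. How high is the climb? Computed, it comes out as a barrier of 22.4 kcal/mol above the complex of the two partners, in enthalpy at ωB97M-V/def2-TZVP//B3LYP-D3(BJ)/def2-SVP in the gas phase.

Which partner pays for the bending? The electronic distortion energy of partner B at B3LYP-D3(BJ)/def2-SVP in the gas phase, 30.0 kcal/mol, is larger than that of partner A, 19.6 kcal/mol. The 19.6 kcal/mol of electronic energy to distort partner A, the 30.0 kcal/mol of electronic energy to distort partner B and the electronic interaction energy of -38.1 kcal/mol between them add up to the barrier of 11.5 kcal/mol in electronic energy above the separated molecules at B3LYP-D3(BJ)/def2-SVP in the gas phase.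

Where does the step end? The calculation closes it with a reaction energy of -17.4 kcal/mol between the minima at the two ends of the path, in enthalpy at ωB97M-V/def2-TZVP//B3LYP-D3(BJ)/def2-SVP in the gas phase.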